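A: Take the bonds that form and break first, in this drawing: `[Ni:3]([Cl:1])([CH2:4][CH2:5]c1sc(cc1)S(=O)(=O)N1CCCCC(c2cccc(Br)c2)=N1)<-[C:6]1N(C=CN1C(C)C)C(C)C>>[NiH:3]<-1([Cl:1])(<-[CH2:4]=[CH:5]1c1sc(S(=O)(N2N=C(c3cc(ccc3)Br)CCCC2)=O)cc1)<-[C:6]1N(C(C)C)C=CN1C(C)C`. By the drawing, Ni3-H5 forms, and C5-H5 breaks; C5 joins Ni3 as part of the bound alkene. Behind coordinates and energies stands the neural network potential OrbMol v2.

B: What sits on the metal, then?

A: In the starting complex Ni3 carries a diisopropyl imidazolylidene carbene and chloride. Its other partner is C4, a methylene carbon bonded to C5. C5 carries a thiophene ring, and the ring carbon bonded to C5 stands beside the ring sulfur. The thiophene also holds a sulfonyl group on the carbon at the other side of that sulfur. The sulfonyl nitrogen belongs to a further ring, where it is bonded to an imine nitrogen, and the imine carbon of that ring bears a meta-bromophenyl group.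

B: What kind of step do these atoms make?

A: In kind, the step is a beta-hydride elimination at nickel.

B: Does the drawing hide any contact at the start?

A: Though it is not drawn, at the start H5 and C5 are already held by Ni3, an agostic contact. The angle C5-H5-Ni3 is 96° in the reactant form. Ni3-C5 is 2.13 Å in the reactant form. C5-H5 is 1.22 Å in the reactant form.

B: How do the groups stand around the metal?

A: On Ni3, C4 lies opposite C6 at the start and the former H5 opposite Cl1 at the end, and no rearranged form was examined.

B: And how does H5 travel between the points?

A: At the saddle point Ni3-H5 stands at 1.45 Å; it is 1.63 Å in the reactant form and 1.44 Å in the product form. No length is given for C5-H5 at the saddle point, where the method is less sure.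

B: What happens along the chain carbons?

A: Ni3-C4 moves from 1.88 Å in the reactant form to 2.00 Å at the transition state. C4-C5 passes from 1.48 Å through 1.40 Å at the saddle point to 1.36 Å.

B: Do the carbene carbon and the chloride take part?

A: In the reactant form Ni3-C6 is 1.98 Å, at the saddle point 1.93 Å, in the product form 1.88 Å. Ni3-Cl1 stands at 2.24 Å at the transition state, against 2.18 Å in the reactant form and 2.27 Å in the product form.

B: Good, let us turn to the energetics of the step.

A: OrbMol v2 was fitted to ωB97M-V/def2-TZVPD; a small network trained at that level on similar steps corrected its electronic energies.

B: Which spin state applies?

A: All three points were computed with paired spins, as a singlet.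

B: What does the step cost, then?

A: Energies are gas-phase electronic energy, counted from the first minimum, except where stated. The step needs an activation barrier of 3.8 kcal/mol in electronic energy. The barrier comes from one starting conformer.

B: And what does the free energy say about that climb?

A: The step carries a free energy barrier of 3.4 kcal/mol at 298 K and one atmosphere (Grimme's treatment of low modes). The thermal terms were taken from the uncorrected potential.

B: Where does the end of the step lie?

A: The second minimum sits 2.1 kcal/mol above the first in electronic energy. In free energy at 298 K the end lies at 1.8 kcal/mol against the start.

B: How far can we lean on these figures?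

A: One barrier of the step, forward or back, lies near the method's error. Zero-point energy is missing from the electronic energies, while a hydrogen moves in this step.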